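The moving part in each of these two molecules is a single bond from the five-membered ring of an indole to a second aromatic ring. Behind both geometries and energies stands OrbMol v2, a neural network potential. The first molecule is `[nH]1[c:8]([c:6](-[n:2]2[c:1](cc(C)[n:3]2)[CH3:7])[c:9]2[cH:5]c(Cl)ccc21)-[c:4]1cccs1`, case A, in which N2-C6 ties a pyrazole to the indole. The second is `[cH:12]1[c:15](-[c:14]2[nH]c3[c:19]([c:18]2-[c:10]2[n:17]c(NN)nc(NN)[c:11]2C#[N:13])[cH:16]ccc3)cccc1`, case B, in which C10-C18 ties a pyrimidine to the indole. The indole end of the axis is alike in the two: each axis carbon lies in the five-membered ring of the indole, and that ring keeps a hydrogen on its nitrogen. The other end differs. In case A the axis atom is a ring nitrogen, in case B a ring carbon, and the partner ring has five members in the first and six in the second. The step, each time, is the passage of two joined aromatic rings through a common plane. Each path was followed from the starting form over the top of the barrier to the final form, and start and end are drawn alike. The potential was built to copy ωB97M-V in def2-TZVPD.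

Around N2-C6 of case A, C1 bears a methyl group, N3 is bare, C8 bears an aryl ring and C9 belongs to a fused ring. The ring on C8 is a thiophene, bonded through C4, a carbon beside its sulfur. Going through the plane brings C1 of case A past C9 and N3 past C8. At the top of the barrier the angle between the two ring planes of case A comes to 1°; it is about 80° in the starting form and about 80° in the final form. H7 is a hydrogen of the methyl group on C1, and H5 sits on the carbon of the benzene ring bonded to C9. On the edge where C1 of case A faces C9, the closest contact at the top of the barrier is H7···H5 at 1.96 Å. A turn about C8-C4 of case A comes with the motion.

Next to the axis of case B, C14 bears an aryl ring, C19 belongs to a fused ring, C11 bears a cyano group and N17 is bare. The ring on C14 is a phenyl group, bonded through C15. At the top of the barrier C11 of case B faces C19 and N17 faces C14. The twist about C10-C18 of case B reads 1° at the top of the barrier, against about 45° in the starting form and about 40° in the final form. The torsion C11-C10-C18-C14 of case B is 179° at the top of the barrier. N13 is the nitrogen of the cyano group, and H16 sits on the carbon of the benzene ring bonded to C19. Where C11 of case B passes C19, N13···H16 closes to 2.24 Å at the top of the barrier. At the top of the barrier, where N17 of case B meets C14, N17···C15 is down to 2.74 Å. C10-C18 of case B reads 1.47 Å at the top of the barrier, against 1.46 Å in the starting form and 1.46 Å in the final form. C14-C15 of case B turns as well on the way.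

Numbers mean gas-phase electronic energy, measured from the starting form. The computation yields a saddle point 13.8 kcal/mol above the start for case A and a saddle point 7.4 kcal/mol above the start for case B. A single starting conformer stands behind each barrier. End minus start of case A is 0.1 kcal/mol, too little to call one the lower. The end minus the start of case B comes to 0.0 kcal/mol, and the two count as level. One way over the top was computed per molecule, and others may exist. The two barriers can now be set side by side. Case A has the higher barrier, 6.4 kcal/mol above that of case B. Away from the axis, case A carries a chlorine on its benzene ring and a second methyl group on its pyrazole, while case B carries two hydrazinyl groups on its pyrimidine. The molecules differ in more than the groups next to the axis.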